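Which groups stand at the reacting atoms? In `C[C:4]1(C)[O:3][CH:9]=[C:8]1C(F)(F)F>>C[C:4](C)=[C:8](C(F)(F)F)[CH:9]=[O:3]`, C4 bears two methyl groups, C8 bears a trifluoromethyl group and C9 bears one hydrogen.

As drawn, from left to right, this step is a four-electron ring opening of a 2H-oxete.

What is each molecule? The reactant is a four-membered ring of O3, C4, C8 and C9. O3 links C4 to C9, and the double bond of the ring joins C8 and C9. The product is an open-chain aldehyde, with O3 and the hydrogen on C9. C9 is attached to C8, which carries the trifluoromethyl group and is doubly bonded to C4, the carbon with the two methyl groups.

Which bonds change between the two structures? O3-C4 breaks, and this opens the ring, with O3 remaining on C9 alone. O3-C9 rises to a double bond. C8-C4 rises to a double bond. C9-C8 drops to a single bond.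

One level serves throughout, B3LYP-D3(BJ)/def2-SVP, and the energies are electronic; nothing was optimised in a solvent model: the gas-phase geometries are kept, and the energy in such a model is computed on them as they are; a barrier is counted from the reactant at its lowest located minimum. For this step a barrier of 23.0 kcal/mol in the gas phase stands beside one of 20.8 kcal/mol in a conductor-like polarizable continuum model of acetonitrile; the shift with the change of medium is -2.2 kcal/mol. Looking at all 318 counted steps of this class, the barrier shifts by a median of -1.7 kcal/mol, in eight of ten steps by -2.4 kcal/mol to -0.8 kcal/mol; this step belongs to those counted and lies within that span. Turning to a further step of this class, the barrier in the conductor-like model of acetonitrile is estimated as the one in the gas phase less 1.7 kcal/mol, in most cases within 0.9 kcal/mol (so far does the span reach from its median); that margin is on the change of medium alone; the margin of this class is larger than half of its median shift (0.9 kcal/mol against 1.7 kcal/mol): in eight of ten counted steps the barrier shifts the same way, by -2.4 kcal/mol at one end and -0.8 kcal/mol at the other. Worked through for this step, 23.0 kcal/mol less 1.7 kcal/mol equals 21.3 kcal/mol; the barrier computed in the conductor-like model of acetonitrile is 20.8 kcal/mol, and that leaves 0.5 kcal/mol, inside the margin; had nothing been taken off, 2.2 kcal/mol would lie between the two.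

How often such an estimate holds was counted on some computed cases of the class; for further cases it may hold less often.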